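`C[C:9](=O)[NH:1]/[C:5](O)=[CH:3]\O`

I start with the ring where the bonds change. At the saddle point the reacting atoms N1, C9, C5 and C3 form a ring of four atoms. Let me place each atom.

The reactant is `C[C:9](=O)[NH:1]/[C:5](O)=[CH:3]\O`. N1 carries one hydrogen. On one side it is bonded to C9, the carbonyl carbon of the acetyl group. On the other side it is bonded to C5. C5 bears a hydroxyl group and is doubly bonded to C3. C3 bears a hydrogen and a hydroxyl group of its own.

The product is `C[C:9](=O)[C@:5]1(O)[C@H:3](O)[NH:1]1`. Now the acetyl group sits on C5, and N1, C5 and C3 make a three-membered ring.

I go through the bonds one by one. N1-C9 breaks. C5-C9 forms. That moves the acetyl group from nitrogen to carbon. N1-C3 forms, which closes the small ring. C5-C3 drops to a single bond. The bond between N1 and C5 stays as drawn. Good, the bookkeeping is done: two bonds form, one breaks.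

The saddle point and the minima on both sides were optimised at B3LYP-D3(BJ)/def2-SVP. Every other level is a single point on those geometries.

What do I want to know? How high is the barrier at the geometry's own level? What does each of the other levels give for it? How uphill or downhill is the step?

I need a convention for the energies: unless something else is named, an energy here is an electronic energy at B3LYP-D3(BJ)/def2-SVP in the gas phase, and a barrier is counted from the minimum at the reactant end of the path.

Barriers come before anything else. In the calculation, with the saddle point and the minima on both sides kept as optimised at B3LYP-D3(BJ)/def2-SVP, the barrier in electronic energy above the minimum at the reactant end of the path in the gas phase comes to 79.0 kcal/mol at B3LYP-D3(BJ)/def2-SVP, 78.9 kcal/mol at B3LYP/def2-SVP and 77.5 kcal/mol at ωB97M-V/def2-TZVP.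

Now the reaction energies, in the same order of levels. The geometry's own level yields a reaction energy of 20.0 kcal/mol in electronic energy between the minima at the two ends of the path at B3LYP-D3(BJ)/def2-SVP in the gas phase. Next I note a reaction energy of 19.6 kcal/mol in electronic energy between the minima at the two ends of the path at B3LYP/def2-SVP//B3LYP-D3(BJ)/def2-SVP in the gas phase. The third value is a reaction energy of 16.1 kcal/mol in electronic energy between the minima at the two ends of the path at ωB97M-V/def2-TZVP//B3LYP-D3(BJ)/def2-SVP in the gas phase.

Then the shifts of the barrier against the geometry's own level. For the one, going from B3LYP-D3(BJ)/def2-SVP to B3LYP/def2-SVP//B3LYP-D3(BJ)/def2-SVP, in electronic energy in the gas phase, moves the barrier, counted from the minimum at the reactant end of the path, by 0.1 kcal/mol, which counts as about the same. For the other, going from B3LYP-D3(BJ)/def2-SVP to ωB97M-V/def2-TZVP//B3LYP-D3(BJ)/def2-SVP, in electronic energy in the gas phase, lowers the barrier, counted from the minimum at the reactant end of the path, by 1.5 kcal/mol.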